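The bonds to be made in `[N-:2]=[N+:5]=[O:9].COB(OC)[CH:1]=[CH2:8]>>COB(OC)[C@@H:1]1[O:9][N:5]=[N:2][CH2:8]1` are O9-C1, which joins the oxygen end of nitrous oxide to the alkene carbon that carries boron, and N2-C8, which joins the terminal nitrogen of nitrous oxide to the methylene end of the alkene. No bond breaks outright: O9-N5 drops to a single bond, and C1-C8 drops to a single bond. Nitrous oxide is an open chain of three atoms, N2, N5 and O9, drawn with a formal negative charge on N2 and a formal positive charge on N5. The alkene is the dimethyl ester of vinylboronic acid. Its C1 bears one hydrogen and the boron atom, and the boron carries two methoxy groups. C8 bears two hydrogens and no substituent. The product holds a new ring of five atoms, in which the carbon that carries boron is now also bonded to oxygen and the methylene carbon to nitrogen. No formal charge remains in it.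

For this reaction's class there is a card (the numbers of one class's reactions, counted together), made from 32 reactions that we computed ourselves; as drawn, each is a 1,3-dipolar cycloaddition of nitrous oxide to an alkene; these reactions all pair nitrous oxide with N-allylmaleimide, or a monosubstituted or 1,1-disubstituted alkene; for each the path counted is the one that bonds the substituted carbon of the alkene to the oxygen end of the dipole. At ωB97M-V/def2-TZVP//B3LYP-D3(BJ)/def2-SVP in the gas phase, all energies are electronic; a barrier counts from the separated molecules. From 27.0 kcal/mol to 28.4 kcal/mol run the middle eight tenths of the card's barriers; the median of all is 27.8 kcal/mol. For a member left out, the estimate by the others' median lies 0.6 kcal/mol from its calculated barrier on the mean; it comes within two kcal/mol for 97% of the members. Estimated from the other members alone, this reaction's barrier is 27.8 kcal/mol. The calculation on this reaction itself puts the barrier at 25.9 kcal/mol. Against the card's middle eight tenths this barrier lies under the span's lower end. The estimate came out 1.9 kcal/mol too high, a miss larger than the card's mean error of 0.6 kcal/mol. At the saddle point, O9-C1 measures 2.11 Å to 2.23 Å in eight of ten of the card's reactions, 2.12 Å by the card's estimate and 2.14 Å in the calculation; N2-C8 measures 1.91 Å to 2.01 Å in eight of ten of the card's reactions, 1.97 Å by the card's estimate and 1.94 Å in the calculation.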